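How high is the barrier of the step below at each of six levels of theory, and how far does each level stand from the level that gave the geometries?

The reactant `C/[C:6](=[CH:9]/[C:3](c1ccc(F)cc1)=[O:5])[O:4][CH:8]=O` carries a formyl group on O4, with the formyl carbon C8 bonded to that oxygen. O4 stands on C6, which also bears a methyl group and is double-bonded to C9. C9 is joined by a single bond to C3, and C3 holds the carbonyl oxygen O5 and a para-fluorophenyl ring. The product `C[C:6](/[CH:9]=[C:3](/c1ccc(F)cc1)[O:5][CH:8]=O)=[O:4]` has the same skeleton, with the formyl group now on O5. At C8, O5-C8 forms and O4-C8 breaks. Along the chain of atoms between the two oxygens, C6-O4 rises to a double bond, O5-C3 drops to a single bond, C3-C9 rises to a double bond and C9-C6 drops to a single bond.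

The step drawn here, read from left to right, is a 1,5-shift of an acyl group between the two oxygens of an enol ester of a 1,3-dicarbonyl compound.

The saddle point between these two structures and the minima on both sides were optimised at B3LYP-D3(BJ)/def2-SVP in the gas phase. Every other level in this answer is a single point on those geometries. What is the barrier at each level, and what reaction energy comes with it? How far from the geometry's own level does each barrier stand, and in which direction?

Read every energy as electronic energy at B3LYP-D3(BJ)/def2-SVP in the gas phase unless the sentence names something else, and every barrier as measured from the reactant at its lowest located minimum.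

The answer starts with the optimised structures themselves, for which the calculation gives a barrier of 10.3 kcal/mol in electronic energy above the reactant at its lowest located minimum at B3LYP-D3(BJ)/def2-SVP in the gas phase. The first single point, on the same basis set, brings a barrier of 10.2 kcal/mol in electronic energy above the reactant at its lowest located minimum at B3LYP/def2-SVP//B3LYP-D3(BJ)/def2-SVP in the gas phase. The next single point has a new basis set and yields a barrier of 9.9 kcal/mol in electronic energy above the reactant at its lowest located minimum at B3LYP-D3(BJ)/def2-TZVP//B3LYP-D3(BJ)/def2-SVP in the gas phase. With a second functional and a basis set of its own, the step shows a barrier of 13.5 kcal/mol in electronic energy above the reactant at its lowest located minimum at M06-2X/6-31G(d)//B3LYP-D3(BJ)/def2-SVP in the gas phase. A third functional appears with two basis sets, and its first single point returns a barrier of 12.5 kcal/mol in electronic energy above the reactant at its lowest located minimum at ωB97X-D/def2-SVP//B3LYP-D3(BJ)/def2-SVP in the gas phase. Its second single point returns a barrier of 11.9 kcal/mol in electronic energy above the reactant at its lowest located minimum at ωB97X-D/6-311+G(d,p)//B3LYP-D3(BJ)/def2-SVP in the gas phase.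

Now the reaction energies, taken in the same order. The optimised structures themselves have a reaction energy in electronic energy between the reactant and the product, each at its lowest located minimum at B3LYP-D3(BJ)/def2-SVP in the gas phase that comes to 0.6 kcal/mol. The first two single points then bring a reaction energy in electronic energy between the reactant and the product, each at its lowest located minimum at B3LYP/def2-SVP//B3LYP-D3(BJ)/def2-SVP in the gas phase that comes to 1.0 kcal/mol and a reaction energy in electronic energy between the reactant and the product, each at its lowest located minimum at B3LYP-D3(BJ)/def2-TZVP//B3LYP-D3(BJ)/def2-SVP in the gas phase that comes to 0.3 kcal/mol. The second functional brings a reaction energy in electronic energy between the reactant and the product, each at its lowest located minimum at M06-2X/6-31G(d)//B3LYP-D3(BJ)/def2-SVP in the gas phase that comes to 0.7 kcal/mol. The third functional has a reaction energy in electronic energy between the reactant and the product, each at its lowest located minimum at ωB97X-D/def2-SVP//B3LYP-D3(BJ)/def2-SVP in the gas phase that comes to 1.1 kcal/mol. Its other basis set gives a reaction energy in electronic energy between the reactant and the product, each at its lowest located minimum at ωB97X-D/6-311+G(d,p)//B3LYP-D3(BJ)/def2-SVP in the gas phase that comes to 0.8 kcal/mol.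

That leaves the shift of each barrier, again level by level. For the first single point, set against B3LYP-D3(BJ)/def2-SVP, B3LYP/def2-SVP//B3LYP-D3(BJ)/def2-SVP moves the barrier, counted from the reactant at its lowest located minimum, by 0.1 kcal/mol, which counts as about the same, both in electronic energy in the gas phase. For the new basis set, set against B3LYP-D3(BJ)/def2-SVP, B3LYP-D3(BJ)/def2-TZVP//B3LYP-D3(BJ)/def2-SVP moves the barrier, counted from the reactant at its lowest located minimum, by 0.4 kcal/mol, which counts as about the same, both in electronic energy in the gas phase. Turning to the second functional, set against B3LYP-D3(BJ)/def2-SVP, M06-2X/6-31G(d)//B3LYP-D3(BJ)/def2-SVP raises the barrier, counted from the reactant at its lowest located minimum, by 3.2 kcal/mol, both in electronic energy in the gas phase. For the third functional, set against B3LYP-D3(BJ)/def2-SVP, ωB97X-D/def2-SVP//B3LYP-D3(BJ)/def2-SVP raises the barrier, counted from the reactant at its lowest located minimum, by 2.2 kcal/mol, both in electronic energy in the gas phase. With its other basis set, set against B3LYP-D3(BJ)/def2-SVP, ωB97X-D/6-311+G(d,p)//B3LYP-D3(BJ)/def2-SVP raises the barrier, counted from the reactant at its lowest located minimum, by 1.6 kcal/mol, both in electronic energy in the gas phase.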